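Let us start with what the drawing shows. The nitrone `CC(C)(C)/[CH:6]=[N+:2](/C)[O-:1]` carries a tert-butyl group on C6, a methyl group on N2, and a formal negative charge on O1 next to the positive N2. The alkyne `C[C:8]#[CH:9]` has a methyl group on C8 and a lone hydrogen on C9. The three atoms C6, N2 and O1 plus the two alkyne carbons can close a ring of five atoms, and there are two ways to lay the alkyne down.

On the path we call substituted carbon at oxygen, C6-C9 forms and O1-C8 forms, which gives `C[C:8]1=[CH:9][C@@H:6](C(C)(C)C)[N:2](C)[O:1]1`. On the path we call substituted carbon at carbon, C6-C8 forms and O1-C9 forms, which gives `C[C:8]1=[CH:9][O:1][N:2](C)[C@H:6]1C(C)(C)C`. On either path the drawn double bond C6-N2 drops to a single bond, and the triple bond C8-C9 drops to a double bond.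

Which way would one bet from the structures alone? The forecaster reasoned that the tert-butyl group stands right at the reacting carbon of the nitrone, so the alkyne carbon that meets it should be the one without a substituent. It thought that the methyl group would then end up at the oxygen end, away from the tert-butyl group. The forecaster argued that the electronic side should point the same way, with the oxygen expected to go for the methyl-bearing carbon. It reasoned that propyne should be only weakly polarized, so the tert-butyl group was expected to supply the main part of the discrimination. The forecaster concluded that the preference would be clear without being great.

Now we walk each path up to its saddle point, and we need a yardstick for the bonds: by bond order is meant the Wiberg bond order in the IAO basis, at B3LYP-D3(BJ)/def2-SVP. The calculation gives that C6-C9 has covered 33% of the way to its product bond order at the transition state of the substituted carbon at oxygen path, and O1-C8 has covered 25% of the way to its product bond order. For the rival ring closure, C6-C8 has covered 33% of the way to its product bond order at the transition state of the substituted carbon at carbon path, and O1-C9 has covered 29% of the way to its product bond order. As for where these saddle points sit, the transition state is early in both paths.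

Next we ask how high each one lies, and here a convention is due: what follows is electronic energy at M06-2X/def2-TZVP on geometries from B3LYP-D3(BJ)/def2-SVP in the gas phase wherever nothing else is named, with each barrier counted from the separated molecules. On the choice of path: the blind forecast that the substituted carbon at oxygen path would have the lower barrier holds: the barrier in electronic energy above the separated molecules at M06-2X/def2-TZVP//B3LYP-D3(BJ)/def2-SVP in the gas phase on the substituted carbon at carbon path, 21.8 kcal/mol, is higher than that on the substituted carbon at oxygen path, 17.6 kcal/mol. By the calculation, the barrier in electronic energy above the separated molecules at M06-2X/def2-TZVP//B3LYP-D3(BJ)/def2-SVP in the gas phase of the substituted carbon at carbon path lies 4.2 kcal/mol above that of the substituted carbon at oxygen path. In the calculation, the substituted carbon at oxygen path is favoured over the substituted carbon at carbon path, of the paths computed. On the size of the separation: the blind forecast of 2.5 kcal/mol for the gap by which the substituted carbon at oxygen path would lie below the other, both barriers taken in electronic energy above the separated molecules at M06-2X/def2-TZVP//B3LYP-D3(BJ)/def2-SVP in the gas phase, came out 1.7 kcal/mol too small, which counts as a hit.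

What sets the two transition states apart? Setting the forming bonds side by side, the calculation finds that the mean share of their change in bond order that the two forming bonds have made at the transition state of the substituted carbon at oxygen path, 29%, and that at the transition state of the substituted carbon at carbon path, 31%, are about the same. On how evenly the bond changes run, the synchronicity at the transition state of the substituted carbon at carbon path, 0.93, is larger than that at the transition state of the substituted carbon at oxygen path, 0.86. For the product side, the calculation gives that the reaction energy in electronic energy between the separate, relaxed molecules of the two sides at M06-2X/def2-TZVP//B3LYP-D3(BJ)/def2-SVP in the gas phase on the substituted carbon at oxygen path, -49.9 kcal/mol, is lower than that on the substituted carbon at carbon path, -45.0 kcal/mol. We close with the geometry's own level, where the barrier in electronic energy above the separated molecules at B3LYP-D3(BJ)/def2-SVP in the gas phase on the substituted carbon at oxygen path, 11.7 kcal/mol, is lower than that on the substituted carbon at carbon path, 15.5 kcal/mol.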